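The bonds to be made and broken are named by their atom labels in the reaction as drawn, `C[C:5]1=[CH:13][CH2:7][CH2:4][CH:3]=[C:1]1C=O.N#C/[CH:11]=[CH:6]\C#N>>C[c:5]1[cH:13][cH:7][cH:4][cH:3][c:1]1C=O.N#C[CH2:11][CH2:6]C#N`. The step drawn here, read from left to right, is a transfer of two hydrogens from a dihydroarene to an alkene, drawn as one step.

Two bonds to hydrogen form, H7-C11 and H4-C6, and two break, H7-C7 and C4-H4. H7 thus passes from C7 to C11, and H4 from C4 to C6. One reactant is a six-membered carbocycle with two conjugated ring double bonds, a methyl group and a formyl group on neighbouring ring carbons, and two neighbouring methylene units. Its partner is maleonitrile, an alkene with two cyano groups drawn cis to each other. C7 and C4 are the two methylene carbons of the ring, and each carries a second hydrogen. C11 and C6 are the two ends of the alkene, and each bears one cyano group and one hydrogen. C11-C6 drops to a single bond. In the ring, C7-C4, C7-C13, C4-C3 and C5-C1, single as drawn, gain double-bond character, while C5-C13 and C3-C1, double as drawn, become bonds of a benzene ring. One product is ortho-methylbenzaldehyde, with the methyl group on C5 and the formyl group on C1. The other is succinonitrile, a saturated dinitrile in which C11 and C6 are methylene carbons, each bearing a cyano group.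

Throughout this class two molecules become two others; geometries, harmonic frequencies and energies are all computed at B3LYP-D3(BJ)/def2-SVP in the gas phase; both reaction energies are taken between the separate, relaxed molecules of the two sides, the reactant side's energy being taken off the product side's. This step has an electronic reaction energy of -38.2 kcal/mol; with zero-point energy it stands at -37.0 kcal/mol: a correction of +1.2 kcal/mol. The correction is a change in zero-point energy, the energy that every vibration keeps even at absolute zero: the product side's less the reactant side's. For the 2,071 computed steps of whatever class in which two molecules become two others, the largest with 23 non-hydrogen atoms, the middle one of the corrections is +1.2 kcal/mol; four in five stay between -0.2 kcal/mol and +1.8 kcal/mol; without a class to go by, the estimate is the electronic reaction energy plus 1.2 kcal/mol, give or take 1.4 kcal/mol. A step run backwards has the opposite correction, though, so that estimate holds only for steps like those counted. In this one class 42 steps are counted: median correction +1.2 kcal/mol, four fifths of them between +0.8 kcal/mol and +1.4 kcal/mol; this step lies inside that range. To estimate the reaction energy with zero-point energy of a further step of this class, add 1.2 kcal/mol to its electronic reaction energy and allow 0.4 kcal/mol (how far that range reaches from its median); such a margin covers the correction alone and says nothing of how accurate either reaction energy is. For this step the coarser estimate, -37.0 kcal/mol, meets the computed value to the tenth. The class's rule on this step: -38.2 kcal/mol plus 1.2 kcal/mol gives -37.0 kcal/mol, which is the computed value to the tenth; here the two rules come equally near.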